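What barrier does this step have in two kinds of calculation, and what do I allow for on a next step of its class?

Begin with the groups on and next to the reacting atoms in `C/[CH:1]=[N+:5](/C)[O-:2].C[C:7]#[C:9]C1OCCO1>>C[C@@H:1]1[N:5](C)[O:2][C:7](C)=[C:9]1C1OCCO1`. As drawn, from left to right, this step is a 1,3-dipolar cycloaddition of a nitrone to an alkyne. In the nitrone, C1 carries a methyl group and one hydrogen and is double-bonded to N5. N5 carries a second methyl group, a formal positive charge and O2, which bears the formal negative charge. In the alkyne, C7 carries a methyl group, and C9 carries a dioxolane ring through the carbon between that ring's two oxygens. Two bonds form: C1-C9 joins the nitrone carbon to the alkyne carbon with the dioxolane ring, and O2-C7 joins the nitrone oxygen to the alkyne carbon with the methyl group. C1-N5 drops to a single bond, and C9-C7 drops to a double bond. The product has a new ring with no formal charges, in which nitrogen and oxygen are neighbours, and C1 is a stereocentre.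

The geometries come from B3LYP-D3(BJ)/def2-SVP; the barriers, electronic energies in the gas phase, count from the complex of the two partners. This step's barrier is 17.8 kcal/mol at B3LYP-D3(BJ)/def2-SVP and 19.8 kcal/mol at B3LYP-D3(BJ)/def2-TZVP: it moves by +2.0 kcal/mol. Eight of ten of the 55 steps of its class computed alike show a move between +1.3 kcal/mol and +2.7 kcal/mol, with a median of +1.9 kcal/mol: this step lies inside that span. For a next step computed alike expect the barrier at B3LYP-D3(BJ)/def2-TZVP within 0.8 kcal/mol of its barrier at B3LYP-D3(BJ)/def2-SVP plus the class's median: of the steps counted, eight of ten or more bear that out. If nothing is added, this step's barrier at B3LYP-D3(BJ)/def2-SVP is 2.0 kcal/mol off the one at B3LYP-D3(BJ)/def2-TZVP; with the median added the sum reads 19.7 kcal/mol and misses by 0.1 kcal/mol: within the allowance. This step is itself among the 55 steps counted.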